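`C[C:6](=[O:9])[N:7](C)[Si:5](C)(C)C1OCCO1>>C/[C:6]([O:9][Si:5](C)(C)C1OCCO1)=[N:7]\C`

`C[C:6](=[O:9])[N:7](C)[Si:5](C)(C)c1ccoc1>>C/[C:6]([O:9][Si:5](C)(C)c1ccoc1)=[N:7]\C`

As drawn, from left to right, either reaction is a 1,3-shift of a silyl group from nitrogen to oxygen.

The 1,3-dioxolan-2-yl member and the 3-furyl member share one reacting core: an acetamide whose nitrogen, N7, carries a methyl group and a silyl group. The carbonyl carbon C6 bears a methyl group of its own and is double-bonded to O9, and the silicon atom Si5 is bonded to N7, to two methyl groups and to one varied group. In both reactions Si5-O9 forms and Si5-N7 breaks, while N7-C6 rises to a double bond and C6-O9 drops to a single bond. The one group that is changed stands directly on Si5, the atom that passes from N7 to O9. In the 1,3-dioxolan-2-yl member it is a saturated five-membered ring with two oxygen atoms, attached to silicon through the ring carbon that lies between them. In the 3-furyl member it is a furan ring, five-membered with one oxygen atom, attached to silicon through a ring carbon that has one carbon between it and the oxygen. Each product is a silyl imidate: O9 links C6 to silicon, C6 still bears its methyl group, and N7 is now an imine nitrogen with its methyl group in place.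

Gaps of 1.0 kcal/mol or less are left uncalled; all barriers here are electronic energies from one level, B3LYP-D3(BJ)/def2-SVP; a barrier means, for both members, the height above the reactant at its lowest located minimum; both media are asked on one set of geometries, optimised in the gas phase.

The barriers in the gas phase are 16.8 kcal/mol for the 1,3-dioxolan-2-yl member and 18.3 kcal/mol for the 3-furyl member, a gap of 1.5 kcal/mol with the 1,3-dioxolan-2-yl member as the lower.

In a conductor-like polarizable continuum model of toluene the calculation gives 17.1 kcal/mol for the 1,3-dioxolan-2-yl member and 18.2 kcal/mol for the 3-furyl member; the gap is 1.1 kcal/mol, and the lower barrier is the 1,3-dioxolan-2-yl member's.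

Set against the gas phase, the conductor-like model of toluene moves the 1,3-dioxolan-2-yl member's barrier by +0.3 kcal/mol and the 3-furyl member's by -0.1 kcal/mol: the gap (the 3-furyl member's barrier less the 1,3-dioxolan-2-yl member's) goes from +1.5 kcal/mol to +1.1 kcal/mol and so moves by 0.4 kcal/mol.

For the 244 pairs counted in this class, which 171 reactions make up, the sizes of the moves have these medians: 0.4 kcal/mol for a barrier, 0.1 kcal/mol for a gap; for eight of ten gaps the move is 0.3 kcal/mol or less; the order that is called in the gas phase, in 162 pairs, stands in the conductor-like model of toluene in 155, is turned round in none and is too close to call in 7; the count holds this pair too.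

Where a further pair of the class comes in, take the gap in the gas phase as the estimate of the gap in the conductor-like model of toluene, usually to within 0.3 kcal/mol; a single barrier is another matter: its median move, 0.4 kcal/mol, is at least twice the gap's, 0.1 kcal/mol; how true the continuum model is lies outside these numbers.

This pair's own move of the gap, 0.4 kcal/mol, lies beyond the 0.3 kcal/mol of eight in ten; the order of the two holds, with the 1,3-dioxolan-2-yl member the lower in the gas phase as in the conductor-like model of toluene.

How often such an estimate holds was counted on some computed cases of the class; for further cases it may hold less often.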